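Start with the drawing alone: `C/[CH:6]=[CH:1]/[CH:7]=[CH:5]/COC[CH:2]=[CH2:9]>>C[C@H:6]1[CH2:9][C@H:2]2COC[C@H:5]2[CH:7]=[CH:1]1`. A methyl group sits on C6. C5 and C2 are linked through a methylene, an ether oxygen and a second methylene. C9 is a bare methylene end, and C1 and C7 carry only hydrogen. The step drawn here, read from left to right, is an intramolecular Diels-Alder reaction.

What must change? Two bonds form, C5-C2 and C6-C9. C7-C1 rises to a double bond, while C5-C7, C1-C6 and C2-C9 each drop to a single bond. The drawn product holds a six-membered carbon ring fused to a five-membered ring containing the oxygen. The saddle point in question has a cis ring fusion.

What could be asked of the structures before any calculation? The forecaster reasoned that the step should be intrinsically demanding without any group to narrow the frontier orbital gap. It thought that the tether would help by removing entropic cost and by pre-organizing the partners. It reasoned that the short tether would still force some distortion. The methyl group on C6 would add a slight penalty at one forming bond. The forecaster expected a strongly exothermic step from trading three pi bonds for two sigma bonds and one pi bond. It thought that the new fused framework and the lost diene conjugation would offset some of that.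

A sceptic now wants the height, and wants to know what kind of height it is. Here the level is ωB97M-V/def2-TZVP//B3LYP-D3(BJ)/def2-SVP in the gas phase, energies are told in electronic energy and a barrier is measured from the reactant at its lowest located minimum, save where something else is named. The calculation finds a barrier of 25.7 kcal/mol in electronic energy above the reactant at its lowest located minimum at ωB97M-V/def2-TZVP//B3LYP-D3(BJ)/def2-SVP in the gas phase. For the height of this climb, the blind forecast of 25.0 kcal/mol for the barrier in electronic energy above the reactant at its lowest located minimum at ωB97M-V/def2-TZVP//B3LYP-D3(BJ)/def2-SVP in the gas phase came out 0.7 kcal/mol too low, which counts as a hit.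

Is a bare electronic value the whole answer? Zero-point energy is the vibrational energy that a molecule keeps even at absolute zero. With that term the saddle point stands at a barrier of 26.5 kcal/mol in electronic energy with zero-point energy above the reactant at its lowest located minimum at ωB97M-V/def2-TZVP//B3LYP-D3(BJ)/def2-SVP in the gas phase. At B3LYP-D3(BJ)/def2-SVP in the gas phase, electronic energy with zero-point energy in place of electronic energy moves the barrier, counted from the reactant at its lowest located minimum, by 0.8 kcal/mol: the two values count as about the same. Enthalpy comes next, with a barrier of 25.2 kcal/mol in enthalpy above the reactant at its lowest located minimum at ωB97M-V/def2-TZVP//B3LYP-D3(BJ)/def2-SVP in the gas phase. Free energy, taken in the harmonic treatment, brings a barrier of 29.5 kcal/mol in free energy (harmonic, 1 atm) above the reactant at its lowest located minimum at ωB97M-V/def2-TZVP//B3LYP-D3(BJ)/def2-SVP in the gas phase.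

What of the standard state? The harmonic treatment there shows a barrier of 29.5 kcal/mol in free energy (harmonic, 1 M) above the reactant at its lowest located minimum at ωB97M-V/def2-TZVP//B3LYP-D3(BJ)/def2-SVP in the gas phase. And how much hangs on the low modes? Their treatment after Grimme yields a barrier of 28.6 kcal/mol in free energy (low modes after Grimme, 1 atm) above the reactant at its lowest located minimum at ωB97M-V/def2-TZVP//B3LYP-D3(BJ)/def2-SVP in the gas phase, and the same treatment at the other standard state yields a barrier of 28.6 kcal/mol in free energy (low modes after Grimme, 1 M) above the reactant at its lowest located minimum at ωB97M-V/def2-TZVP//B3LYP-D3(BJ)/def2-SVP in the gas phase.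

Where does the step lead? The path shows a reaction energy of -42.3 kcal/mol in electronic energy between the minima at the two ends of the path at ωB97M-V/def2-TZVP//B3LYP-D3(BJ)/def2-SVP in the gas phase. The calculation also holds a reaction energy of -38.5 kcal/mol in electronic energy between the minima at the two ends of the path at B3LYP-D3(BJ)/def2-SVP in the gas phase. It further gives a reaction energy of -38.7 kcal/mol in electronic energy between the reactant and the product, each at its lowest located minimum at ωB97M-V/def2-TZVP//B3LYP-D3(BJ)/def2-SVP in the gas phase. The blind forecast of -40.0 kcal/mol for the reaction energy in electronic energy between the reactant and the product, each at its lowest located minimum at ωB97M-V/def2-TZVP//B3LYP-D3(BJ)/def2-SVP in the gas phase came out 1.3 kcal/mol too low, which counts as a hit.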